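The diazo compound `COC(=O)[C:1](C)=[N+:5]=[N-:2]` carries a methyl group and a methyl ester group on C1, the carbon end of the chain C1, N5, N2. N5 in the middle bears the formal positive charge, and the terminal N2 bears the formal negative charge. Its partner is the alkyne `CC(=O)OC[C:3]#[C:8]C`, whose triple bond joins C3 and C8. C3 carries an acetoxymethyl group and C8 carries a methyl group, and neither alkyne carbon bears a hydrogen.

C1 and N2 are the two atoms of the diazo compound that take up new bonds, each to one alkyne carbon. The ring drawn in the product has five atoms: C1, N5, N2, C3 and C8. The alkyne has two different ends, and two pairings of atoms are open. On path 2, drawn as `COC(=O)[C:1](C)=[N+:5]=[N-:2].CC(=O)OC[C:3]#[C:8]C>>COC(=O)[C@:1]1(C)[N:5]=[N:2][C:8](C)=[C:3]1COC(C)=O`, C1-C3 forms and N2-C8 forms. In that product, C1 is bonded to the ring carbon with the acetoxymethyl group, and N2 is bonded to the ring carbon with the methyl group. On path 1, drawn as `COC(=O)[C:1](C)=[N+:5]=[N-:2].CC(=O)OC[C:3]#[C:8]C>>COC(=O)[C@:1]1(C)[N:5]=[N:2][C:3](COC(C)=O)=[C:8]1C`, C1-C8 forms and N2-C3 forms. There, the two substituents have changed places in the ring: C1 is bonded to the ring carbon with the methyl group, and N2 to the ring carbon with the acetoxymethyl group. The remaining changes are drawn alike on both paths. C1-N5 drops to a single bond, the bond between C3 and C8 drops to a double bond, and the formal charges are gone from the product.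

Three questions stand open. How far have the new bonds come at each transition state? How high is the barrier on each path? And do the two products differ in reaction energy?

Each path runs through a transition state in which the reacting atoms form a ring of five atoms. Both optimised structures are s-trans: the non-reacting carbonyl group on C1 has its oxygen on the side of its bond to C1 away from the double bond C1-N5. For the progress of the new bonds, bond orders are Wiberg bond orders in the IAO basis, at B3LYP-D3(BJ)/def2-SVP. Take path 2. C1-C3 stands at 28% of its change in bond order at the transition state of path 2, and N2-C8 stands at 27% of its change in bond order. Now the other pairing of atoms. C1-C8 stands at 29% of its change in bond order at the transition state of path 1, and N2-C3 stands at 28% of its change in bond order. Set side by side, the two paths are about the same in the mean share of their change in bond order that the two forming bonds have made and the synchronicity, all at the transition state. As for the place of these structures along the reaction, the transition state is early in both paths. What differs between the two structures is the substituent on the alkyne carbon that meets C1: the acetoxymethyl group on path 2 and the methyl group on path 1. The alkyne carbon that meets N2 carries the other group in each case.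

The energies of these two structures come next. The level is ωB97M-V/def2-TZVP//B3LYP-D3(BJ)/def2-SVP in the gas phase, the energies are given in electronic energy and a barrier is counted from the separated molecules, unless something else is named. Both paths begin from the same two molecules, and their barriers can stand directly beside each other. Between the two transition states, the calculation finds that going from path 1 to path 2 lowers the barrier in electronic energy above the separated molecules at ωB97M-V/def2-TZVP//B3LYP-D3(BJ)/def2-SVP in the gas phase by 1.8 kcal/mol, from 17.8 kcal/mol to 16.0 kcal/mol. On these barriers, path 2 is favoured over path 1, of the paths computed.

The two products are isomers, with the same ring and the same substituents in different positions. For this pair, the reaction energy in electronic energy between the separate, relaxed molecules of the two sides at ωB97M-V/def2-TZVP//B3LYP-D3(BJ)/def2-SVP in the gas phase on path 1, -52.3 kcal/mol, and that on path 2, -52.9 kcal/mol, are about the same. The functional that supplied the geometries gives its own pair of barriers for the same two transition states: the barrier in electronic energy above the separated molecules at B3LYP-D3(BJ)/def2-SVP in the gas phase on path 1, 12.0 kcal/mol, is higher than that on path 2, 10.8 kcal/mol.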